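Which bonds change in the step `C[Si](C)(C)O[C@H:8]1[CH2:4][CH2:3][C:1]1=O>>C[Si](C)(C)O[CH:8]=[CH2:4].O=[C:1]=[CH2:3]`, and what does the calculation give for its barrier? The reactant `C[Si](C)(C)O[C@H:8]1[CH2:4][CH2:3][C:1]1=O` has a ring of four carbons. The trimethylsilyloxy group sits on C8, a stereocentre that also carries one hydrogen. C8 is bonded directly to the carbonyl carbon C1, and its other ring neighbour is the methylene carbon C4. The other methylene carbon, C3, links C4 to C1. As drawn, from left to right, this step is a [2+2] cycloreversion of a cyclobutanone to a ketene and an alkene. Two ring bonds break, C3-C4 and C8-C1, and the one ring gives two molecules. C1 and C3 become the ketene `[CH2:3]=[C:1]=O`: C3-C1 rises to a double bond, and C1 now bears two double bonds, one to its oxygen and one to C3. C8 and C4 become the silyl enol ether `[CH2:4]=[CH:8]O[Si](C)(C)C`: C4-C8 rises to a double bond, C8 now bears the silyloxy group and one hydrogen beside that double bond, and C4 is a methylene end. Counted from the reactant at its lowest located minimum: electronic energies, gas phase, geometries from B3LYP-D3(BJ)/def2-SVP throughout. 54.0 kcal/mol at B3LYP/def2-SVP, 52.7 kcal/mol at B3LYP-D3(BJ)/def2-SVP: this step's barrier moves by -1.3 kcal/mol between the two. Over 44 steps of the class, computed alike, that change has a median of -0.8 kcal/mol; its middle eight tenths run from -1.3 kcal/mol to -0.3 kcal/mol: this step lies at the lower edge of that span. The barrier at B3LYP/def2-SVP with the class's median added came within 0.5 kcal/mol of the barrier at B3LYP-D3(BJ)/def2-SVP in eight of ten or more of these steps: allow for as much on a next step of the class. 1.3 kcal/mol is this step's miss with nothing added, 0.5 kcal/mol its miss with the median added (54.0 kcal/mol gives 53.2 kcal/mol, against 52.7 kcal/mol at B3LYP-D3(BJ)/def2-SVP); the second is within the allowance. This step belongs to the 44 steps counted.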